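An imine group and a substituted hydrazine group stand at the two ends of the open chain in `[H]/[N:1]=[CH:3]/[CH:7](N)[CH:8](C)[NH:5]N>>C/[CH:8]=[N:5]/N.N/[CH:7]=[CH:3]\[NH2:1]`. In this step a hydrogen-nitrogen bond forms, a carbon-carbon bond breaks, a hydrogen-nitrogen bond breaks, a carbon-carbon single bond becomes a double bond, a carbon-nitrogen single bond becomes a double bond and a carbon-nitrogen double bond becomes a single bond; the steps of its class, steps that start from one molecule, taken from a public data set and computed anew, all share this pattern of bonds between the same elements. The class takes in which changing bonds share an atom and leaves out all else in a structure; in size the members go up to 10 non-hydrogen atoms. The chain runs from N1 through C3, C7 and C8 to N5. C3 carries one hydrogen and a double bond to N1, which bears one hydrogen of its own. C7 bears an amino group and one hydrogen. C8 bears a methyl group and one hydrogen. N5 bears an amino group and H5. H5 passes from N5 to N1: N5-H5 breaks and N1-H5 forms. C8-C7 breaks, and the one chain divides into two molecules. At the saddle point the reacting atoms N1, C3, C7, C8, N5 and H5 form a ring of six atoms. C8-N5 rises to a double bond in `C/C=N/N`, a hydrazone. C3-C7 rises to a double bond and N1-C3 drops to a single bond in `N/[CH:7]=[CH:3]\[NH2:1]`, where N1 now bears two hydrogens and the two amino groups stand cis across the new double bond. Barriers from the minimum at the reactant end of the path, in electronic energy, in the gas phase, on geometries optimised at B3LYP-D3(BJ)/def2-SVP. Between M06-2X/def2-TZVP and ωB97M-V/def2-TZVP this step's barrier moves by +2.3 kcal/mol: from 36.4 kcal/mol to 38.7 kcal/mol. Of its class 46 steps are computed alike: for them that move has a median of +1.7 kcal/mol, and eight of ten lie between +1.1 kcal/mol and +2.3 kcal/mol: this step lies at the upper edge of that span. A next step of this class computed alike: its barrier at M06-2X/def2-TZVP plus the class's median, give or take 0.6 kcal/mol, is what to expect at ωB97M-V/def2-TZVP: it held in eight of ten or more of these steps. If nothing is added, this step's barrier at M06-2X/def2-TZVP is 2.3 kcal/mol off the one at ωB97M-V/def2-TZVP; with the median added the sum reads 38.1 kcal/mol and misses by 0.6 kcal/mol: within the allowance. This step belongs to the 46 steps counted.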